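As drawn, the two partners differ sharply at their reacting ends. The diene `C/[CH:4]=[CH:2]\[CH:7]=[CH2:3]` carries a methyl group on C4, while its other terminus, C3, is a bare methylene carbon; C2 and C7 lie between them. The aldehyde `C1COC([CH:9]=[O:6])O1` offers the C9-O6 double bond, and C9 carries a five-membered ring with two oxygens, attached through the ring carbon that stands between those oxygens. O6 bears no substituent at all.

Either end of the diene can meet either end of the carbonyl group, and this is the fork. On the meta paths C3-C9 forms and C4-O6 forms, as in `C/[CH:4]=[CH:2]\[CH:7]=[CH2:3].C1COC([CH:9]=[O:6])O1>>C[C@@H:4]1[CH:2]=[CH:7][CH2:3][C@H:9](C2OCCO2)[O:6]1`. On the ortho paths C4-C9 forms and C3-O6 forms, as in `C/[CH:4]=[CH:2]\[CH:7]=[CH2:3].C1COC([CH:9]=[O:6])O1>>C[C@@H:4]1[CH:2]=[CH:7][CH2:3][O:6][C@H:9]1C1OCCO1`. In the drawn products C2-C7 rises to a double bond, C2-C4 drops to a single bond, C3-C7 drops to a single bond and C9-O6 drops to a single bond. Each connectivity goes by two names, endo and exo, which gives four products: exo meta `C[C@@H]1C=CC[C@H](C2OCCO2)O1`, endo meta `C[C@H]1C=CC[C@H](C2OCCO2)O1`, endo ortho `C[C@@H]1C=CCO[C@H]1C1OCCO1` and exo ortho `C[C@@H]1C=CCO[C@@H]1C1OCCO1`.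

The forecaster reasoned that the methyl group pushed electron density through the diene to C3. The forecaster argued that C9 was the electron-poor end of the carbonyl group, so pairing C3 with C9 should give the best orbital match. That pairing would also bring the small oxygen to the methyl-bearing C4 and send C9 to the open terminus. Each ortho path would set C9 and its ring on C4 right beside the methyl group, which should put both ortho barriers above both meta barriers. The forecaster reasoned that the ring on C9 had no pi system to offer, so exo should lie below endo on both connectivities.

Unless something else is named, an energy here is an electronic energy at ωB97M-V/def2-TZVP on geometries from B3LYP-D3(BJ)/def2-SVP in the gas phase and a barrier is counted from the separated molecules. The blind forecast that the barriers would rise in the order the exo meta path, the endo meta path, the exo ortho path and the endo ortho path does not hold: in rising order of the barrier in electronic energy above the separated molecules at ωB97M-V/def2-TZVP//B3LYP-D3(BJ)/def2-SVP in the gas phase: the endo meta path, 22.9 kcal/mol, and the exo meta path, 22.9 kcal/mol, about the same; the endo ortho path, 24.1 kcal/mol; the exo ortho path, 26.6 kcal/mol.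

The transition states come next, and in each of them the reacting atoms form a ring of six atoms. By bond order is meant the Wiberg bond order in the IAO basis, by charge the IAO charge, at B3LYP-D3(BJ)/def2-SVP. Begin with the exo meta path, where the optimised structure shows 2.05 Å for C3-C9 and 2.12 Å for C4-O6 at the transition state of the exo meta path. At the transition state of the exo meta path, C4-O6 is less advanced than C3-C9, and the transition state of the exo meta path is early. The endo meta path comes with 2.03 Å for C3-C9 and 2.12 Å for C4-O6 at the transition state of the endo meta path. At the transition state of the endo meta path, C3-C9 is further along than C4-O6, and the transition state of the endo meta path is early. Among the ortho structures, the calculation locates 1.99 Å for C4-C9 and 2.10 Å for C3-O6 at the transition state of the endo ortho path. C4-C9 is further along than C3-O6 at the transition state of the endo ortho path, and the transition state of the endo ortho path is central. The remaining structure has 2.02 Å for C4-C9 and 2.09 Å for C3-O6 at the transition state of the exo ortho path, and the transition state of the exo ortho path is central.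

On the two termini of the diene the charges are -0.30 e on C3 at the transition state of the exo meta path and 0.03 e on C4. The corresponding pair on the ortho side is -0.13 e on C4 at the transition state of the endo ortho path and -0.13 e on C3.

What separates the two meta paths? The barrier in electronic energy above the separated molecules at ωB97M-V/def2-TZVP//B3LYP-D3(BJ)/def2-SVP in the gas phase of the endo meta path and that of the exo meta path lie 0.0 kcal/mol apart, which counts as about the same. The exo meta path and the endo meta path lie too close to name a winner. Across the two connectivities, the barrier in electronic energy above the separated molecules at ωB97M-V/def2-TZVP//B3LYP-D3(BJ)/def2-SVP in the gas phase of the exo meta path lies 1.2 kcal/mol below that of the endo ortho path. On the exo side, the barrier in electronic energy above the separated molecules at ωB97M-V/def2-TZVP//B3LYP-D3(BJ)/def2-SVP in the gas phase of the exo ortho path lies 3.7 kcal/mol above that of the exo meta path.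

Each path also ends at its own product. The exo meta case comes to a reaction energy of -35.0 kcal/mol in electronic energy between the separate, relaxed molecules of the two sides at ωB97M-V/def2-TZVP//B3LYP-D3(BJ)/def2-SVP in the gas phase on the exo meta path. Next stands a reaction energy of -34.0 kcal/mol in electronic energy between the separate, relaxed molecules of the two sides at ωB97M-V/def2-TZVP//B3LYP-D3(BJ)/def2-SVP in the gas phase on the endo meta path. The ortho connectivity brings a reaction energy of -31.7 kcal/mol in electronic energy between the separate, relaxed molecules of the two sides at ωB97M-V/def2-TZVP//B3LYP-D3(BJ)/def2-SVP in the gas phase on the endo ortho path. Beside it stands a reaction energy of -30.6 kcal/mol in electronic energy between the separate, relaxed molecules of the two sides at ωB97M-V/def2-TZVP//B3LYP-D3(BJ)/def2-SVP in the gas phase on the exo ortho path. Does the reaction energy go along with the barrier here?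

Among the four paths, in every pair that differs in both, the lower barrier in electronic energy above the separated molecules at ωB97M-V/def2-TZVP//B3LYP-D3(BJ)/def2-SVP in the gas phase goes with the lower reaction energy between the separate, relaxed molecules of the two sides.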